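Here is the step on the board: `[CH:9]#[N+:4][O-:8].CSC1=CC(=O)[CH:3]=[CH:1]C1=O>>CSC1=CC(=O)[C@@H:3]2[CH:9]=[N:4][O:8][C@@H:1]2C1=O`. What strikes you at a glance? The forecaster reasoned that this dipole was small and that the double bond between C3 and C1 was among the most activated one could offer. It concluded that the step should come easily. As drawn, from left to right, this step is a 1,3-dipolar cycloaddition of a nitrile oxide to an alkene. Partner A is `[CH:9]#[N+:4][O-:8]`, which bears N4, O8 and C9, and partner B is `CSC1=CC(=O)[CH:3]=[CH:1]C1=O`, which bears C1 and C3.

Read the drawing with me before any number appears. In partner A, C9 is the carbon end and carries one hydrogen, N4 stands in the middle with its formal positive charge, and O8 is the oxygen end with its formal negative charge. In partner B you have a six-membered ring with two carbonyl groups. C3 and C1 are neighbours, each bonded to a carbonyl carbon, and the methylthio group sits on the other ring double bond. Two bonds must form, C9-C3 and O8-C1. C3-C1 drops to a single bond, C9-N4 drops from a triple to a double bond, and the product carries a new ring of five atoms fused to the old ring.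

Which end of the dipole should lead? The forecaster mistook C9 for the nucleophilic end of the dipole, which in a nitrile oxide is the oxygen. It reasoned that C3 and C1 were strongly electron-poor. It argued that the methylthio group would donate into the carbonyl adjacent to C3 and make C1 a slightly weaker acceptor than C3. The forecaster concluded that C9-C3 should be the shorter of the two forming distances at the transition state. The carbon-oxygen contact was expected to stay the longer one. How far along the path should the saddle point lie? The forecaster judged that two strong new bonds should make the reaction strongly exothermic. It inferred that the transition state should be early, with both forming bonds still long. The forecaster expected one figure for the barrier and one length for each forming bond, all from the structures alone.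

Now ask yourself what remains to be settled: how long the two contacts are, how far along the path the saddle point lies and how high it stands. What sort of point have we reached? The saddle point has a single imaginary frequency of 416i cm-1. The path runs in one stage.

How long is the carbon-carbon contact? The optimised structure has a C9-C3 distance of 2.12 Å at the transition state. The forecast of 2.18 Å for C9-C3 turned out 0.06 Å too long, which counts as a hit. At the other end of the dipole you find an O8-C1 distance of 2.37 Å. The forecast of 2.38 Å for O8-C1 turned out 0.01 Å too long, which counts as a hit. For scale, take a C9-C3 distance of 1.52 Å at the product end of the path and an O8-C1 distance of 1.46 Å.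

How far have the two new bonds come? By bond order is meant the Wiberg bond order in the IAO basis, by charge the IAO charge, at B3LYP-D3(BJ)/def2-SVP. The saddle point carries a bond order of 0.34 for C9-C3 at the transition state and a bond order of 0.21 for O8-C1. Among the bonds already present you find a bond order of 2.13 for C9-N4, a bond order of 1.53 for C3-C1 and a bond order of 1.45 for N4-O8. C9-C3 has covered 34% of the way to its product bond order, and O8-C1 has covered 22% of the way to its product bond order. The two forming bonds have made 28% of their change in bond order on average. The calculation assigns a synchronicity of 0.79 at the transition state. As for the sequence, along the path C9-C3 changes before O8-C1. The blind forecast that the transition state would be early holds: the transition state is early.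

Now the frontier orbitals: which pair stands closer in energy? Partner A has the HOMO of partner A at -7.5 eV at B3LYP-D3(BJ)/def2-SVP and the LUMO of partner A at 0.3 eV at B3LYP-D3(BJ)/def2-SVP. Partner B has the HOMO of partner B at -6.7 eV at B3LYP-D3(BJ)/def2-SVP and the LUMO of partner B at -3.5 eV at B3LYP-D3(BJ)/def2-SVP. The gap from the HOMO of partner A to the LUMO of partner B at B3LYP-D3(BJ)/def2-SVP, 4.0 eV, is smaller than the gap from the HOMO of partner B to the LUMO of partner A at B3LYP-D3(BJ)/def2-SVP, 7.0 eV.

What does it cost to bring the partners into this geometry? Unless something else is named, barriers are counted from the separated molecules and given in enthalpy, in the gas phase, at M06-2X/def2-TZVP//B3LYP-D3(BJ)/def2-SVP. The 17.8 kcal/mol of electronic energy to distort partner A, the 4.6 kcal/mol of electronic energy to distort partner B and the electronic interaction energy of -15.9 kcal/mol between them add up to the barrier of 6.5 kcal/mol in electronic energy above the separated molecules at B3LYP-D3(BJ)/def2-SVP in the gas phase. The electronic distortion energy of partner B at B3LYP-D3(BJ)/def2-SVP in the gas phase, 4.6 kcal/mol, is smaller than that of partner A, 17.8 kcal/mol.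

Where does the path end up? The step as a whole comes out with a reaction energy of -34.9 kcal/mol between the separate, relaxed molecules of the two sides, in enthalpy at M06-2X/def2-TZVP//B3LYP-D3(BJ)/def2-SVP in the gas phase.

And how high is the climb? Level after level on the same structures (the saddle point and the minima on both sides, from B3LYP-D3(BJ)/def2-SVP), the barrier in enthalpy above the separated molecules in the gas phase reads 6.8 kcal/mol at B3LYP-D3(BJ)/def2-SVP, 8.3 kcal/mol at PBE0-D3(BJ)/def2-TZVP, 10.5 kcal/mol at ωB97X-D/def2-SVP, 13.3 kcal/mol at ωB97X-D/def2-TZVP and 14.0 kcal/mol at M06-2X/def2-TZVP. The blind forecast of 9.5 kcal/mol for the barrier in enthalpy above the separated molecules at M06-2X/def2-TZVP//B3LYP-D3(BJ)/def2-SVP in the gas phase turned out 4.5 kcal/mol too low.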